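A: The forecaster saw the drawn structures, the bonds that change, the level and the medium, and it saw no number of the calculation. The drawing is `COc1ccc([C:6](=[O:8])[SiH:7](C)C)cc1>>COc1ccc([C:6][O:8][SiH:7](C)C)cc1`.

B: Name the step, then read the drawing.

A: The step drawn here, read from left to right, is a 1,2-shift of silicon from carbon to oxygen in an acylsilane.

A: Si7 carries a hydrogen and two methyl groups. On the left it is bonded to C6, which also bears the methoxy-substituted ring and a double bond to O8. On the right Si7 is bonded to O8, and C6 has just the ring and O8 as neighbours. Si7-O8 forms, Si7-C6 breaks, and C6-O8 drops to a single bond.

B: How did the forecaster get from those structures to a barrier?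

A: The forecaster judged the step to be uphill, with a carbonyl group traded for a divalent carbon at C6. The forecaster thought that the new bond to oxygen would pay back part of that cost. It reasoned that the ring with its para methoxy group should donate into the empty orbital at C6. It reasoned that the lone pair of O8 should help in the same way. It concluded that both would moderate the barrier, and it guessed one figure for it.

B: And the shape at the top of the path?

A: The forecaster reasoned that an uphill step should have a transition state close to the product. It concluded that the transition state would be late. It expected Si7-C6 to be stretched beyond its normal length, and it expected Si7-O8 to be formed already, modestly longer than a normal single bond. It guessed a figure for each.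

B: Start with the bond that goes.

A: The calculation starts from Si7-C6 at 1.94 Å at the reactant end of the path and reaches Si7-C6 at 2.04 Å at the transition state. The forecast of 2.25 Å for Si7-C6 came out 0.21 Å too long.

B: And the bond that comes?

A: The computed path has Si7-O8 at 1.73 Å at the product end of the path and Si7-O8 at 1.84 Å at the transition state. The forecast of 1.95 Å for Si7-O8 came out 0.11 Å too long, which counts as a hit.

B: Leave the lengths. What of the bonding between these atoms?

A: By bond order is meant the Wiberg bond order in the IAO basis, by charge the IAO charge, at B3LYP-D3(BJ)/def2-SVP. The optimised structure has an Si7-O8 bond order of 0.44 at the transition state and an Si7-C6 bond order of 0.50, beside a C6-O8 bond order of 1.50.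

B: How far is that along the way?

A: Si7-O8 has covered 61% of the way to its product bond order, and Si7-C6 has covered 44% of the way to its product bond order. The two forming and breaking bonds have made 53% of their change in bond order on average. At the transition state, Si7-C6 is less advanced than Si7-O8. On the look of the transition state, the blind forecast that the transition state would be late does not hold: the transition state is central.

B: What do the three reacting atoms carry?

A: Si7 has a charge of 0.89 e on Si7 at the reactant end of the path, set beside a charge of 1.10 e on Si7 at the transition state. C6 has a charge of 0.11 e on C6 at the reactant end of the path, set beside a charge of 0.01 e on C6 at the transition state. O8 has a charge of -0.42 e on O8 at the reactant end of the path, set beside a charge of -0.49 e on O8 at the transition state.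

B: Now the energy. What does the step cost from one end to the other?

A: The setting, unless another is named: electronic energy, M06-2X/def2-TZVP//B3LYP-D3(BJ)/def2-SVP, the gas phase, with a barrier measured from the minimum at the reactant end of the path. The step as a whole carries a reaction energy that comes to 22.4 kcal/mol between the minima at the two ends of the path, in electronic energy at M06-2X/def2-TZVP//B3LYP-D3(BJ)/def2-SVP in the gas phase.

B: Does a continuum medium move the barrier?

A: Going from the gas phase to a conductor-like polarizable continuum model of acetonitrile at B3LYP-D3(BJ)/def2-SVP, in electronic energy, moves the barrier, counted from the reactant at its lowest located minimum, by 0.9 kcal/mol: the two values count as about the same. For the other polarity on offer, going from the gas phase to a conductor-like polarizable continuum model of toluene at B3LYP-D3(BJ)/def2-SVP, in electronic energy, moves the barrier, counted from the reactant at its lowest located minimum, by 0.5 kcal/mol: the two values count as about the same.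

B: And how high is the top across the methods?

A: Keeping the structures of the saddle point and of the minima on both sides as B3LYP-D3(BJ)/def2-SVP gave them, the barrier in electronic energy above the minimum at the reactant end of the path in the gas phase is 35.0 kcal/mol at B3LYP-D3(BJ)/def2-SVP, 30.2 kcal/mol at M06-2X/6-31G(d), 34.6 kcal/mol at PBE0-D3(BJ)/def2-SVP, 34.6 kcal/mol at ωB97X-D/6-311+G(d,p) and 27.9 kcal/mol at M06-2X/def2-TZVP. The blind forecast of 30.0 kcal/mol for the barrier in electronic energy above the minimum at the reactant end of the path at M06-2X/def2-TZVP//B3LYP-D3(BJ)/def2-SVP in the gas phase came out 2.1 kcal/mol too high.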